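On the ring of `O=c1o[cH:1][cH:4][cH:8][c:2]1C(F)(F)F`, C2 carries the trifluoromethyl group and sits beside the ring carbonyl, while C1 carries one hydrogen and is bonded to the ring oxygen. Those are the two ring carbons that get new bonds. The partner in the hydrogen member is plain acetylene, `[CH:7]#[CH:5]`, and the whole reaction as drawn is `O=c1o[cH:1][cH:4][cH:8][c:2]1C(F)(F)F.[CH:7]#[CH:5]>>O=C1O[C@H:1]2[CH:4]=[CH:8][C@:2]1(C(F)(F)F)[CH:7]=[CH:5]2`. C2-C7 forms and C1-C5 forms. The one swap: the dimethoxyboryl member uses `COB(OC)[C:7]#[CH:5]`, with the boron group on C7 in place of hydrogen. The change therefore sits directly on an atom that gains a bond, and that atom is the one that meets C2. In the product, the boryl group and the trifluoromethyl group stand on neighbouring carbons, C7 and C2.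

The forecaster reasoned that acetylene and this ring would be a weak frontier orbital match. Boron's empty p orbital should conjugate with one alkyne pi system, lower the acceptor level and polarise the triple bond. The oxygens on boron should damp that acceptor character, and a mild penalty might come from the boryl group lying beside the trifluoromethyl group. The forecaster expected the dimethoxyboryl member to have the lower barrier by a moderate margin.

Now the barriers. Energies are given in electronic energy at ωB97M-V/def2-TZVP//B3LYP-D3(BJ)/def2-SVP in the gas phase, unless something else is named, and a barrier is counted from the separated molecules. The blind forecast that the dimethoxyboryl member would have the lower barrier holds: the barrier in electronic energy above the separated molecules at ωB97M-V/def2-TZVP//B3LYP-D3(BJ)/def2-SVP in the gas phase for the hydrogen member, 22.2 kcal/mol, is higher than that for the dimethoxyboryl member, 19.5 kcal/mol. As for the size of the gap, the blind forecast of 3.0 kcal/mol for the gap by which the dimethoxyboryl member would lie below the other, both barriers taken in electronic energy above the separated molecules at ωB97M-V/def2-TZVP//B3LYP-D3(BJ)/def2-SVP in the gas phase, came out 0.3 kcal/mol too large, which counts as a hit. Member against member, the barrier in electronic energy above the separated molecules at ωB97M-V/def2-TZVP//B3LYP-D3(BJ)/def2-SVP in the gas phase of the dimethoxyboryl member lies 2.7 kcal/mol below that of the hydrogen member.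

Next, the transition states, with the terms fixed for later reading. Charges are IAO charges and bond orders are Wiberg bond orders in the IAO basis, at B3LYP-D3(BJ)/def2-SVP. The transition state is early in both members. The swap sits on C7. The bond to ask about is C2-C7, set against C1-C5. C1-C5 is further along than C2-C7 at the transition state of the dimethoxyboryl member. How evenly do the two bonds change? The synchronicity at the transition state of the dimethoxyboryl member, 0.64, is smaller than that at the transition state of the hydrogen member, 0.90. And C7 itself, the atom that carries the new group? The charge on C7 at the transition state of the hydrogen member, -0.16 e, is more negative than that at the transition state of the dimethoxyboryl member, -0.10 e. For the rest of the transition state, the two members are about the same in the mean share of their change in bond order that the two forming bonds have made, the charge on C2, the charge on C1 and the charge on C5, all at the transition state.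

Where does the step end? The reaction energy in electronic energy between the separate, relaxed molecules of the two sides at ωB97M-V/def2-TZVP//B3LYP-D3(BJ)/def2-SVP in the gas phase for the dimethoxyboryl member, -34.4 kcal/mol, is higher than that for the hydrogen member, -40.6 kcal/mol. Finally, the barriers from the method that made the geometries: the barrier in electronic energy above the separated molecules at B3LYP-D3(BJ)/def2-SVP in the gas phase for the dimethoxyboryl member, 12.4 kcal/mol, is lower than that for the hydrogen member, 17.9 kcal/mol.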